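The bonds at stake are read off `C(CN)C[C@@H](Nc1c2[n:8]cc(cc2cc(c1)OC)C)C.c1(ccc(cc1)[CH2:9][Br:7])F>>c1cc(ccc1[CH2:9][n+:8]1c2c(cc(c1)C)cc(OC)cc2N[C@@H](C)CCCN)F.[Br-:7]`: N8-C9 forms and C9-Br7 breaks. The change drawn is a substitution of halide by the ring nitrogen of a pyridine-type heteroarene. The substrate is a fused bicycle of two six-membered rings. Its ring nitrogen is N8, and its two amine groups, one on the ring and one at the terminus of the side chain, keep their bonds in this step as drawn. In the fluorobenzyl bromide, C9 is the methylene carbon that joins the fluorinated ring to Br7. In the products N8 bears a formal positive charge, and Br7 stands alone as bromide. How high is the barrier of this step? Does the number stay the same when electronic energy gives way to free energy? And what becomes of it when the count begins elsewhere?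

Energies need a stated frame, here barriers count from the isolated molecules, in gas-phase electronic energy, unless noted. Coordinates and energies stem from OrbMol v2 (a neural network potential). In this frame the step has a barrier of 20.5 kcal/mol above the isolated molecules, in electronic energy. Free energy is the next kind to consider. In the treatment of low modes after Grimme, each vibration's entropy lies between that of a harmonic oscillator and that of a free rotor, the softer the vibration the closer to the rotor, while zero-point energy and enthalpy stay harmonic. Free energy (Grimme's treatment of low modes, 298 K, 1 atm) instead of electronic energy lifts the barrier measured from the isolated molecules by 16.0 kcal/mol. The step then has a barrier of 36.5 kcal/mol above the separated molecules, in free energy. The path started from one starting conformer.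

The count itself has two possible zeros: the two molecules apart, or the two held in contact as one minimum. The second zero gives a barrier of 33.0 kcal/mol above the partners' complex, in electronic energy. Counting from the two partners' complex instead of the separated molecules puts 12.5 kcal/mol on the electronic barrier. The same zero gives a barrier of 34.3 kcal/mol above the complex of the two partners, in free energy. The potential was built to copy ωB97M-V with def2-TZVPD.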